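`C[C:5]#[N+:4][N-:7][C:8](c1ccc(Cl)cc1)=[C:1](C)[CH3:9]`

One bond has to be made, H9-C5, and one has to be broken, H9-C9, in the reaction `C[C:5]#[N+:4][N-:7][C:8](c1ccc(Cl)cc1)=[C:1](C)[CH3:9]>>C/[CH:5]=[N:4]/[N:7]=[C:8](/c1ccc(Cl)cc1)[C:1](C)=[CH2:9]`.

The step drawn here, read from left to right, is a [1,6] shift of hydrogen from a methyl group, cis to the dipole on the far carbon of the vinyl group, to the nitrile carbon of an N-vinyl nitrile imine, giving an azine.

This shift is one of two rival steps of this nitrile imine, and this calculation does not show it to beat the other, ring closure to a 4H-pyrazole.

On the left stands the nitrile imine. Its open chain runs C5, N4, N7, C8, C1, C9, six atoms in a row, with a triple bond at N4-C5 and a double bond at C1-C8. N4 carries the formal positive charge and N7 the formal negative charge. C5 bears a methyl group and has no hydrogen on this side. C9 is the carbon of a methyl group on C1, and H9 is one of its three hydrogens. A second methyl group stands on C1, and C8 bears a para-chlorophenyl group.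

On the right stands the azine, a molecule with no formal charges. H9 is now the single hydrogen on C5, held by the new bond H9-C5. C9 has lost H9 with the breaking of H9-C9, and it is left as a methylene end with two hydrogens. The rest of the change lies in the bonds of the chain as drawn. N4-C5 drops to a double bond, and C8-N7 rises to a double bond. C1-C8 drops to a single bond, and C9-C1 rises to a double bond.

In this class one molecule becomes another; the level is B3LYP-D3(BJ)/def2-SVP in the gas phase, for geometries and harmonic frequencies too; both reaction energies are differences between the reactant and the product, each at its lowest located minimum, product side less reactant side.

The electronic reaction energy of this step, -21.1 kcal/mol, becomes -20.5 kcal/mol with zero-point energy: the correction amounts to +0.6 kcal/mol.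

The correction is a change in zero-point energy, the energy that every vibration keeps even at absolute zero: no molecule is gained or lost here, so the correction reflects stiffer or softer vibrations, not more or fewer of them.

Whatever the class, over 17,607 computed steps in which one molecule becomes another, the largest with 26 non-hydrogen atoms, the middle one of the corrections is 0.0 kcal/mol; four in five stay between -0.9 kcal/mol and +1.9 kcal/mol; for a step whose class is not counted, that gives the rule by the count of molecules: the electronic reaction energy as it stands, margin 1.9 kcal/mol.

+0.7 kcal/mol is the median correction of 99 counted steps of this one class; four in five of them lie from +0.3 kcal/mol to +1.0 kcal/mol; this step lies inside that range.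

On a further step of the class the estimate of the reaction energy with zero-point energy is its electronic reaction energy plus 0.7 kcal/mol, with a margin of 0.4 kcal/mol, that range's farthest reach from its median, which covers at least four in five of the counted steps; a margin here is on the correction alone, not on the reaction energy's own accuracy; the class's margin, 0.4 kcal/mol, is more than half of its median correction's 0.7 kcal/mol: the class's rule tells the sign of the correction rather than its size.

Worked on this step, the rule by the count of molecules keeps -21.1 kcal/mol; the calculation has -20.5 kcal/mol; the two lie 0.6 kcal/mol apart, inside the count's margin of 1.9 kcal/mol.

With the class's median instead, -21.1 kcal/mol plus 0.7 kcal/mol makes -20.4 kcal/mol, 0.1 kcal/mol away from the computed -20.5 kcal/mol, inside the class's margin of 0.4 kcal/mol; here the class's rule comes nearer.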